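Start with what the forecaster could see, and what it could not: it had the structures, the bonds that change, the level, the medium and the question, and it had no number from the calculation. Here is the reaction as drawn: `[BH3-:6][NH3+:4].COC(=O)c1ccc([N:1]=[CH2:7])cc1>>[BH2:6][NH2:4].COC(=O)c1ccc([NH:1][CH3:7])cc1`. As drawn, from left to right, this step is a transfer of two hydrogens from an amine borane to an imine. Partner A is `[BH3-:6][NH3+:4]`, which bears H6, H4, N4 and B6, and partner B is `[CH2:7]=[N:1]c1ccc(C(=O)OC)cc1`, which bears N1 and C7.

Read the drawing with me. In partner A, H6 sits on B6, H4 sits on N4, and B6 and N4 are bonded to each other. In partner B, C7 and N1 share a double bond, and N1 carries a benzene ring with an ester group para to it. Which bonds must change? H4-N1 and H6-C7 form, H4-N4 and B6-H6 break, and C7-N1 drops to a single bond.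

What can you reason from that alone? The forecaster reasoned that H6 should move to C7 as a hydride and that H4 should move to N1 as a proton. It expected both products to be considerably more stable than the reactants. The step should therefore be strongly exothermic, and the transition state should sit early. The forecaster argued that the ester group should withdraw electron density through the ring. It reasoned that N1 should then be a somewhat weaker base and that the proton transfer should be slightly delayed. H4-N4 should therefore be stretched at the transition state, and H4-N1 should still be long. The forecaster judged that this activated imine should have a lower barrier than a simple one.

Now the calculation. Does the path stop anywhere on the way? The path runs in one stage. Before any energy, fix the convention: unless something else is named, an energy here is an electronic energy at ωB97M-V/def2-TZVP on geometries from B3LYP-D3(BJ)/def2-SVP in the gas phase, and a barrier is counted from the separated molecules. Take the two ends of the step first, where the calculation has a reaction energy of -36.3 kcal/mol in electronic energy between the separate, relaxed molecules of the two sides at ωB97M-V/def2-TZVP//B3LYP-D3(BJ)/def2-SVP in the gas phase. And how high is the climb between them? It comes out as a barrier of 8.8 kcal/mol in electronic energy above the separated molecules at ωB97M-V/def2-TZVP//B3LYP-D3(BJ)/def2-SVP in the gas phase. The blind forecast of 19.0 kcal/mol for the barrier in electronic energy above the separated molecules at ωB97M-V/def2-TZVP//B3LYP-D3(BJ)/def2-SVP in the gas phase lies 10.2 kcal/mol over the calculated value.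

What does it cost to bend each partner into its shape at the saddle point? The electronic distortion energy of partner A at B3LYP-D3(BJ)/def2-SVP in the gas phase, 18.1 kcal/mol, is larger than that of partner B, 9.2 kcal/mol. Next comes an electronic interaction energy of -27.2 kcal/mol between the two distorted partners at the transition state at B3LYP-D3(BJ)/def2-SVP in the gas phase.

Now you can walk through the geometry, beginning with the proton's side. The path takes the bond that breaks from H4-N4 at 1.04 Å at the reactant end of the path to H4-N4 at 1.15 Å at the transition state. The forecast of 1.15 Å for H4-N4 is exactly the calculated value and counts as a hit. On the receiving side, the path offers H4-N1 at 1.48 Å, on the way to H4-N1 at 1.01 Å at the product end of the path. The blind forecast of 1.40 Å for H4-N1 at the transition state is 0.08 Å shorter than the calculated value and counts as a hit.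

And the hydride's side? The path takes the bond to boron from B6-H6 at 1.23 Å at the reactant end of the path to B6-H6 at 1.36 Å at the transition state. The bond to carbon passes through H6-C7 at 1.45 Å on the way to H6-C7 at 1.10 Å at the product end of the path.

Which way does charge move? Look at the frontier orbitals: the gap from the HOMO of partner A to the LUMO of partner B at B3LYP-D3(BJ)/def2-SVP, 5.6 eV, is smaller than the gap from the HOMO of partner B to the LUMO of partner A at B3LYP-D3(BJ)/def2-SVP, 6.7 eV. Before you read any charge, note that the charges are IAO charges and the bond orders are of Wiberg's kind, in the IAO basis, at B3LYP-D3(BJ)/def2-SVP. Partner A has given up 0.21 e of charge at the transition state, and partner B has taken up 0.21 e of charge at the transition state. Where does it land? The path takes N1 from -0.24 e on N1 at the reactant end of the path to -0.36 e on N1 at the transition state.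

How far has each bond come at the top? H4-N1 stands at 23% of its change in bond order, and H4-N4 stands at 24% of its change in bond order. On the hydride's side, H6-C7 stands at 41% of its change in bond order, and B6-H6 stands at 44% of its change in bond order. On average the four forming and breaking bonds stand at 33% of their change in bond order. The blind forecast that the transition state would be early holds: the transition state is early.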